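Which bonds change between methanol and this aldehyde, and how high is the barrier?

Take the bonds to be made and broken in `[CH3:8][OH:6].CC(C)(c1ccccc1F)[CH:9]=[O:2]>>[CH2:8]=[O:6].CC(C)(c1ccccc1F)[CH2:9][OH:2]`: H8-C9 and H6-O2 form, H8-C8 and O6-H6 break. As drawn, from left to right, this step is an uncatalysed transfer of two hydrogens from an alcohol to a carbonyl group.

The alcohol is methanol, `[CH3:8][OH:6]`. Its carbon C8 bears three hydrogens, H8 among them, and is joined to O6, and O6 bears H6. Those are all the atoms of methanol. The carbonyl partner is an aldehyde, `CC(C)(c1ccccc1F)[CH:9]=[O:2]`. Its carbonyl carbon C9 is joined to O2 by a double bond and bears one hydrogen of its own. The third neighbour of C9 is a quaternary carbon, which carries two methyl groups and a benzene ring. The benzene ring has six carbons, and a fluorine stands on the ring carbon next to the one joined to that quaternary carbon. The drawn equation holds these two molecules and their two products, with no further species and no formal charge on any atom.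

H8 passes from C8 to C9, from one carbon to another, and H6 passes from O6 to O2, from one oxygen to another. C8-O6 rises to a double bond, which gives formaldehyde, `[CH2:8]=[O:6]`, with two hydrogens left on C8. C9-O2 drops to a single bond. In the new alcohol, `CC(C)([CH2:9][OH:2])c1ccccc1F`, C9 now bears the former H8 beside its own hydrogen, and O2 bears the former H6.

Gas phase, electronic energies, barriers from the separated molecules; the geometries come from B3LYP-D3(BJ)/def2-SVP. From M06-2X/def2-TZVP to ωB97M-V/def2-TZVP this step's barrier goes from 29.8 kcal/mol to 30.9 kcal/mol: by +1.1 kcal/mol. Over 92 steps of the class, computed alike, that change has a median of +1.3 kcal/mol; its middle eight tenths run from +0.9 kcal/mol to +1.6 kcal/mol: this step lies inside that span. For a next step of this class computed alike: add the class's median to the barrier at M06-2X/def2-TZVP and allow for 0.4 kcal/mol: in eight of ten or more of these steps the sum lay that near the barrier at ωB97M-V/def2-TZVP. On this step itself 29.8 kcal/mol with the median added gives 31.1 kcal/mol, 0.2 kcal/mol from the 30.9 kcal/mol at ωB97M-V/def2-TZVP: within that allowance; with nothing added the two barriers lie 1.1 kcal/mol apart; this step is one of the 92 steps counted.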